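Before any number is trusted, what do the drawn structures alone say? The reactant `C[C@:3]1(c2ccccc2F)[CH2:8][C:4](=O)[O:7]1` holds a four-membered ring made of C3, C8, C4 and O7. C3 bears a methyl group and a phenyl ring with fluorine in the ortho position, and it is bonded to the ring oxygen O7. C8 is a methylene group between C3 and C4. C4 is a carbonyl carbon, with one oxygen outside the ring and O7 inside it.

The products are the alkene `[CH2:8]=[C:3](C)c1ccccc1F` and carbon dioxide, `O=[C:4]=[O:7]`. To get there, C8-C4 breaks and C3-O7 breaks. C8-C3 rises to a double bond, and O7-C4 rises to a double bond as well. Two molecules leave where one ring stood.

What has to be fixed before a barrier means anything? A convention is needed: energies are given in electronic energy at B3LYP-D3(BJ)/def2-SVP in the gas phase, unless something else is named, and a barrier is counted from the reactant at its lowest located minimum. The saddle point and the minima on both sides were optimised at that level, and every other level enters as a single point on those structures.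

How high is the saddle point above the ring, and what does each level make of it? In the calculation, keeping the structures of the saddle point and of the minima on both sides as B3LYP-D3(BJ)/def2-SVP gave them, the barrier in electronic energy above the reactant at its lowest located minimum in the gas phase is 33.1 kcal/mol at B3LYP-D3(BJ)/def2-SVP, 39.9 kcal/mol at M06-2X/def2-TZVP and 35.6 kcal/mol at PBE0-D3(BJ)/def2-TZVP.

What does the splitting of the ring return? At the level of the geometries, the step has a reaction energy of -6.7 kcal/mol in electronic energy between the separate, relaxed molecules of the two sides at B3LYP-D3(BJ)/def2-SVP in the gas phase. The next level yields a reaction energy of -7.6 kcal/mol in electronic energy between the separate, relaxed molecules of the two sides at M06-2X/def2-TZVP//B3LYP-D3(BJ)/def2-SVP in the gas phase. The third level comes out with a reaction energy of -4.3 kcal/mol in electronic energy between the separate, relaxed molecules of the two sides at PBE0-D3(BJ)/def2-TZVP//B3LYP-D3(BJ)/def2-SVP in the gas phase.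

How wide is the distance between the barrier at the geometry's own level and each of the others? Taking them in the same order, in electronic energy in the gas phase, the change from B3LYP-D3(BJ)/def2-SVP to M06-2X/def2-TZVP//B3LYP-D3(BJ)/def2-SVP raises the barrier, counted from the reactant at its lowest located minimum, by 6.7 kcal/mol. For the remaining level, in electronic energy in the gas phase, the change from B3LYP-D3(BJ)/def2-SVP to PBE0-D3(BJ)/def2-TZVP//B3LYP-D3(BJ)/def2-SVP raises the barrier, counted from the reactant at its lowest located minimum, by 2.4 kcal/mol.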